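`C/[N:5]=[N+:3](\C)[N-:4]C.COC(=O)[CH:6]=[CH2:8]>>COC(=O)[C@@H:6]1[N:4](C)[N:3](C)[N:5](C)[CH2:8]1`

`COC(=O)[N-:4]/[N+:3](C)=[N:5]/C.COC(=O)[CH:6]=[CH2:8]>>COC(=O)[N:4]1[N:3](C)[N:5](C)[CH2:8][C@@H:6]1C(=O)OC`

Taken from left to right as drawn, the one reaction is a 1,3-dipolar cycloaddition of an azimine to an alkene and so is the other.

Reading these as a synthetic chemist, I start with what the two reactions share. Each left-hand side holds the same alkene, with C6 carrying the ester group and C8 as the methylene end, and an azimine chain of three nitrogens, N5, N3 and N4, in which N5 and N3 each carry a methyl group. The formal charges sit in that chain: plus on N3, minus on N4, with a double bond between N5 and N3. Each right-hand side is one molecule, a saturated five-membered ring made of N4, N3, N5, C8 and C6, with no formal charges left. Two new bonds close that ring: N5-C8 forms at one end of the chain and N4-C6 forms at the other. The double bond C8-C6 drops to a single bond, and so does N5-N3. One group differs between the two reactions, and it sits on N4. In the methyl member N4 carries a methyl group; in the methoxycarbonyl member it carries a methoxycarbonyl group, bonded through its carbonyl carbon. N4 is one of the atoms whose bonds change, so the group stands directly on a reacting atom on both sides: on the negatively charged end of the chain at left, and on a ring nitrogen next to C6 at right.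

Either member's reaction energy is a difference between the separate, relaxed molecules of the two sides: right-hand side less left-hand side; what is compared throughout is the electronic reaction energy in the gas phase; structures are not part of the comparison: reactants and products are those optimised at B3LYP-D3(BJ)/def2-SVP for both levels; a difference of 1.0 kcal/mol or less is too close to call; above that, the lower reaction energy is the more negative or less positive one.

The methyl member has a reaction energy of -32.8 kcal/mol at M06-2X/def2-TZVP, the methoxycarbonyl member one of -46.6 kcal/mol; the difference comes to 13.8 kcal/mol, and the lower value belongs to the methoxycarbonyl member.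

Taken at ωB97M-V/def2-TZVP, the reaction energy is -34.4 kcal/mol in the methyl member's case and -48.6 kcal/mol in the methoxycarbonyl member's; the methoxycarbonyl member's reaction energy is the lower of the two, by 14.2 kcal/mol.

Run the methoxycarbonyl member's reaction forwards and the methyl member's backwards, on paper: the energy of that exchange is the methoxycarbonyl member's reaction energy less the methyl member's.

As the level changes, the methyl member's reaction energy shifts by -1.6 kcal/mol, the methoxycarbonyl member's by -2.0 kcal/mol; that takes the difference from -13.8 kcal/mol to -14.2 kcal/mol: a change of 0.4 kcal/mol.

From 214 reactions of this class 289 pairs were formed and counted: one reaction energy shifts by 2.0 kcal/mol and a pair's difference by 0.4 kcal/mol (median sizes); in eight pairs out of ten the difference changes by 0.7 kcal/mol at most; for the 215 pairs that can be ranked at M06-2X/def2-TZVP, the ranking at ωB97M-V/def2-TZVP is the same in 208, reversed in none and too close to call in 7; this pair is part of that count.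

In the case of one more pair from this class, the difference at M06-2X/def2-TZVP serves as the estimate at ωB97M-V/def2-TZVP, to within 0.7 kcal/mol eight times out of ten; the ranking is kept in 208 of 215 ranked pairs; for a single reaction energy the median shift is 2.0 kcal/mol, two times the difference's 0.4 kcal/mol or more; the counts compare one setting with the other and give no verdict on either level.

This pair: a change of 0.4 kcal/mol in the difference, within the 0.7 kcal/mol that covers eight pairs in ten; the methoxycarbonyl member stays the lower member, at M06-2X/def2-TZVP and at ωB97M-V/def2-TZVP.

How often such an estimate holds was counted on some computed cases of the class; for further cases it may hold less often.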